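What is actually on the page, and what can be trusted from a drawing alone? The reaction as drawn is `C/[CH:8]=[N:3]/[H].C#[C:5][C:4](C)=O>>C[C:8]#[N:3].C[CH:4]=O.C#[CH:5]`. Start with the left side. In `C/[CH:8]=[N:3]/[H]` the carbon C8 bears a methyl group and the hydrogen H8, and a double bond joins it to N3, which bears the hydrogen H3. In `C#[C:5][C:4](C)=O` the carbonyl carbon C4 bears a methyl group and the carbonyl oxygen, and its remaining link goes to C5, the inner carbon of the alkyne. The two hydrogens that travel therefore stand on neighbouring atoms of one molecule, and the two atoms that receive them stand next to each other in the other molecule.

Now the right side. The nitrile `C[C:8]#[N:3]` keeps C8 and N3, drawn with a triple bond between them; `C[CH:4]=O` has the former H8 on C4; `C#[CH:5]` has the former H3 on C5. Two molecules go in and three come out. Two bonds form, C4-H8 and C5-H3. Three bonds break, C8-H8, N3-H3 and C4-C5. At the transition state the reacting atoms form a ring of six atoms: C8, H8, C4, C5, H3 and N3. One definition is needed to follow these bonds: by bond order is meant the Wiberg bond order in the IAO basis.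

What should one suppose from the structures alone? The forecaster reasoned that breaking a strong carbon-carbon bond in the same event as two hydrogen migrations would demand a high electronic barrier. It expected hydride-like motion of H8 from C8 toward the electrophilic C4 to come first. The forecaster argued that this motion would push electron density into C4-C5 and loosen that bond. Only then should H3 slide over from nitrogen to C5. C8-H8 should therefore change before C5-H3. The forecaster concluded that this lag would make the path run in two stages through one saddle. It judged that the saddle would be central.

Three things now need checking: how high the saddle stands, where it lies, and how the bonds move relative to one another. Energies need a convention: what follows is electronic energy at B3LYP-D3(BJ)/def2-SVP in the gas phase wherever nothing else is named, with each barrier counted from the complex of the two partners.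

A point on the path is worth reading only if one knows what to look at: the two contacts that have to become bonds, C4-H8 and C5-H3, and the three bonds that have to go, C8-H8, N3-H3 and C4-C5. Where do these five stand at the low end of the stretch? At 1% of the stretch of the path in which the bonds change the electronic energy at B3LYP-D3(BJ)/def2-SVP in the gas phase is 24.1 kcal/mol above the complex of the two partners, with C4-H8 at 1.78 Å (bond order 0.06), C5-H3 at 2.04 Å (0.04), C8-H8 at 1.10 Å (0.87), N3-H3 at 1.03 Å (0.87), C4-C5 at 1.51 Å (0.97).

The next thing to pin down is the top of the climb. Where along the stretch does it lie? The transition state lies at 48% of the stretch of the path in which the bonds change. And how high is it? The climb comes out as a 68.4 kcal/mol barrier in electronic energy above the complex of the two partners at B3LYP-D3(BJ)/def2-SVP in the gas phase, and as a 78.8 kcal/mol barrier in electronic energy above the complex of the two partners at ωB97M-V/def2-TZVP//B3LYP-D3(BJ)/def2-SVP in the gas phase. The blind forecast of 44.0 kcal/mol for the barrier in electronic energy above the complex of the two partners at B3LYP-D3(BJ)/def2-SVP in the gas phase came out 24.4 kcal/mol too low. As to the position of the saddle, the blind forecast that the transition state would be central holds: judged by how far the bond changes have come, the transition state is central.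

Past the saddle, what remains of the three bonds that break, and what stands at the two that form? At 75% of the stretch of the path in which the bonds change the electronic energy at B3LYP-D3(BJ)/def2-SVP in the gas phase is 48.9 kcal/mol above the complex of the two partners, with C4-H8 at 1.11 Å (bond order 0.81), C5-H3 at 1.08 Å (0.82), C8-H8 at 1.71 Å (0.10), N3-H3 at 1.62 Å (0.11), C4-C5 at 2.21 Å (0.13). At 75% of that stretch the path is not yet at its end: the energy there lies 43.2 kcal/mol above the minimum at the product end of the path. The calculation gives a 5.7 kcal/mol reaction energy in electronic energy between the minima at the two ends of the path at B3LYP-D3(BJ)/def2-SVP in the gas phase.

Do the bonds change as a group, or one after another? Along the path C4-C5 and C5-H3 change together. The blind forecast that the path would run in two stages does not hold: along the path the bonds change in one stage. A sceptic would still ask about one particular pair: at what point is the old bond from C8 to H8 half changed, and at what point the new bond from C5 to H3? C8-H8 is half changed at 49% of the stretch of the path in which the bonds change, and C5-H3 is half changed at 45% of that stretch. The blind forecast that C8-H8 would change before C5-H3 along the path stays open: the calculation does not settle it.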